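Student: What happens to the atoms in this boron compound, and what barrier does the step have at each of the two kinds of calculation?

Tutor: Start with the groups at the reacting atoms, in the step as drawn: `C[Si](C)(C)/[CH:3]=[CH:4]/[CH2:8][B:9](Cl)Cl>>C[Si](C)(C)[C@H:3]([CH:4]=[CH2:8])[B:9](Cl)Cl`. As drawn, from left to right, this step is a 1,3-borotropic shift of an allylboron compound.

The reactant is one neutral molecule, and the change runs along three carbons: C3, C4 and C8. C3 is the silyl end of the chain. It bears a trimethylsilyl group, with three methyl groups on the silicon, and one hydrogen, and it is joined to C4 by a double bond. C4 bears one hydrogen, and its single bond runs to C8. C8 is a methylene carbon with two hydrogens, and its remaining bond runs to B9. B9 bears two chlorine atoms and has three bonds in all, each of them single. The double bond is drawn trans: the trimethylsilyl group on C3 and C8 on C4 stand on opposite sides of it. The silicon, the methyl groups and the chlorines keep all their bonds through the step.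

Now the changes, read from the two drawings. The B9-C8 bond breaks and a new B9-C3 bond forms, which places the boron atom at the opposite end of the three-carbon chain. The C4-C3 bond drops to a single bond, and the C8-C4 bond rises to a double bond. The product holds a terminal vinyl group, made of C4 and C8, on C3. C3 now bears four different groups, the trimethylsilyl group, the dichloroboryl group, the vinyl group and one hydrogen, and it is drawn as a stereocentre with one defined configuration.

Geometries from B3LYP-D3(BJ)/def2-SVP; on them electronic energies in the gas phase, barriers from the reactant at its lowest located minimum. This step's barrier reads 21.2 kcal/mol at B3LYP-D3(BJ)/def2-SVP and 23.6 kcal/mol at B3LYP-D3(BJ)/def2-TZVP, a move by +2.4 kcal/mol. Eight of ten of the 131 steps of its class computed alike show a move between +1.6 kcal/mol and +3.0 kcal/mol, with a median of +2.1 kcal/mol: this step lies inside that span. For a next step of this class computed alike: add the class's median to the barrier at B3LYP-D3(BJ)/def2-SVP and allow for 0.9 kcal/mol: in eight of ten or more of these steps the sum lay that near the barrier at B3LYP-D3(BJ)/def2-TZVP. For this step too the sum came within the allowance: 23.3 kcal/mol, 0.3 kcal/mol from its barrier at B3LYP-D3(BJ)/def2-TZVP; taken as it is, the barrier at B3LYP-D3(BJ)/def2-SVP misses that at B3LYP-D3(BJ)/def2-TZVP by 2.4 kcal/mol; this step is one of the 131 steps counted.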